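The ring of `CO[C:2]1=[C:4](COC(C)=O)[CH2:7][N:6]=[N:1][CH2:8]1` has six atoms. C2 bears a methoxy group, and C4 bears a methylene group that leads to an ester group. C7 and C8 are the ring methylene carbons next to C4 and C2. C7 is bonded to N6, C8 is bonded to N1, and the two nitrogens share a double bond.

The reaction as drawn is `CO[C:2]1=[C:4](COC(C)=O)[CH2:7][N:6]=[N:1][CH2:8]1>>CO[C:2]([C:4](COC(C)=O)=[CH2:7])=[CH2:8].[N:6]#[N:1]`.

As drawn, from left to right, this step is a retro-Diels-Alder loss of dinitrogen from a 3,6-dihydropyridazine to a diene.

Which bonds change? C7-N6 and C8-N1 break, C7-C4 and C2-C8 rise to double bonds, C4-C2 drops to a single bond, and N1-N6 rises to a triple bond.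

How readily should the ring give up its nitrogen? The forecaster reasoned that the triple bond of dinitrogen and the new conjugated diene would make the step strongly downhill. The forecaster argued that a ring losing dinitrogen should open more easily than one losing an alkene, because the departing fragment should already be so stable. The forecaster expected an early transition state. The forecaster judged that the methoxy group on C2 should lower the barrier slightly and that the substituent on C4 was too remote to matter, but was mistaken to call it remote, since it sits directly on a reacting carbon and only its ester group lies further out.

What follows is electronic energy at ωB97M-V/def2-TZVP on geometries from B3LYP-D3(BJ)/def2-SVP in the gas phase wherever nothing else is named, with each barrier counted from the reactant at its lowest located minimum.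

How high is the barrier? The calculation gives a barrier of 14.2 kcal/mol in electronic energy above the reactant at its lowest located minimum at ωB97M-V/def2-TZVP//B3LYP-D3(BJ)/def2-SVP in the gas phase. The blind forecast of 33.0 kcal/mol for the barrier in electronic energy above the reactant at its lowest located minimum at ωB97M-V/def2-TZVP//B3LYP-D3(BJ)/def2-SVP in the gas phase lies 18.8 kcal/mol over the calculated value.

What happens to that number in other kinds of energy? The first correction yields a barrier of 12.7 kcal/mol in electronic energy with zero-point energy above the reactant at its lowest located minimum at ωB97M-V/def2-TZVP//B3LYP-D3(BJ)/def2-SVP in the gas phase. The enthalpy of activation is the enthalpy of the saddle point minus that of the reactant, each made up of electronic energy with zero-point and thermal energy. For this step the saddle point stands at a barrier of 12.6 kcal/mol in enthalpy above the reactant at its lowest located minimum at ωB97M-V/def2-TZVP//B3LYP-D3(BJ)/def2-SVP in the gas phase. Next comes a barrier of 13.7 kcal/mol in free energy (harmonic, 1 atm) above the reactant at its lowest located minimum at ωB97M-V/def2-TZVP//B3LYP-D3(BJ)/def2-SVP in the gas phase. The treatment of the low modes brings a barrier of 13.3 kcal/mol in free energy (low modes after Grimme, 1 atm) above the reactant at its lowest located minimum at ωB97M-V/def2-TZVP//B3LYP-D3(BJ)/def2-SVP in the gas phase. The standard state remains, with a barrier of 13.7 kcal/mol in free energy (harmonic, 1 M) above the reactant at its lowest located minimum at ωB97M-V/def2-TZVP//B3LYP-D3(BJ)/def2-SVP in the gas phase. Its counterpart for the low modes is a barrier of 13.3 kcal/mol in free energy (low modes after Grimme, 1 M) above the reactant at its lowest located minimum at ωB97M-V/def2-TZVP//B3LYP-D3(BJ)/def2-SVP in the gas phase.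

What do other levels of theory say about the same structures? Keeping the structures of the saddle point and of the minima on both sides as B3LYP-D3(BJ)/def2-SVP gave them, the barrier in electronic energy above the reactant at its lowest located minimum in the gas phase is 10.6 kcal/mol at B3LYP-D3(BJ)/def2-SVP, 13.1 kcal/mol at M06-2X/6-31G(d), 14.8 kcal/mol at PBE0-D3(BJ)/def2-SVP, 16.5 kcal/mol at ωB97X-D/def2-SVP and 14.2 kcal/mol at ωB97M-V/def2-TZVP. Taken one at a time, going from B3LYP-D3(BJ)/def2-SVP to M06-2X/6-31G(d)//B3LYP-D3(BJ)/def2-SVP, in electronic energy in the gas phase, raises the barrier, counted from the reactant at its lowest located minimum, by 2.5 kcal/mol. Likewise, going from B3LYP-D3(BJ)/def2-SVP to PBE0-D3(BJ)/def2-SVP//B3LYP-D3(BJ)/def2-SVP, in electronic energy in the gas phase, raises the barrier, counted from the reactant at its lowest located minimum, by 4.2 kcal/mol. The third comparison is this: going from B3LYP-D3(BJ)/def2-SVP to ωB97X-D/def2-SVP//B3LYP-D3(BJ)/def2-SVP, in electronic energy in the gas phase, raises the barrier, counted from the reactant at its lowest located minimum, by 5.9 kcal/mol.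

Where does a continuum medium put the saddle point? Going from the gas phase to a conductor-like polarizable continuum model of toluene at B3LYP-D3(BJ)/def2-SVP, in electronic energy, raises the barrier, counted from the reactant at its lowest located minimum, by 1.3 kcal/mol, and going from the gas phase to the SMD (solvation model based on density) continuum model of toluene at B3LYP-D3(BJ)/def2-SVP, in electronic energy, raises the barrier, counted from the reactant at its lowest located minimum, by 1.3 kcal/mol. For the other solvent, going from the gas phase to a conductor-like polarizable continuum model of acetonitrile at B3LYP-D3(BJ)/def2-SVP, in electronic energy, raises the barrier, counted from the reactant at its lowest located minimum, by 2.3 kcal/mol, and going from the gas phase to the SMD (solvation model based on density) continuum model of acetonitrile at B3LYP-D3(BJ)/def2-SVP, in electronic energy, raises the barrier, counted from the reactant at its lowest located minimum, by 2.6 kcal/mol.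

Where does the step lead? The step has a reaction energy in electronic energy between the minima at the two ends of the path at ωB97M-V/def2-TZVP//B3LYP-D3(BJ)/def2-SVP in the gas phase that comes to -39.6 kcal/mol. The path also carries a reaction energy in electronic energy between the minima at the two ends of the path at B3LYP-D3(BJ)/def2-SVP in the gas phase that comes to -34.7 kcal/mol. The separate molecules give a reaction energy in electronic energy between the separate, relaxed molecules of the two sides at ωB97M-V/def2-TZVP//B3LYP-D3(BJ)/def2-SVP in the gas phase that comes to -38.6 kcal/mol. The blind forecast of -42.0 kcal/mol for the reaction energy in electronic energy between the separate, relaxed molecules of the two sides at ωB97M-V/def2-TZVP//B3LYP-D3(BJ)/def2-SVP in the gas phase lies 3.4 kcal/mol under the calculated value.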